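Both reactions pair an aryl-substituted ketene, `[O:3]=[C:9]=[CH:7][C:2](=[O:6])c1ccccc1F` in one member and `[O:3]=[C:9]=[CH:7][C:2](=[O:6])c1cc(F)cc(F)c1` in the other, with `C[C:1]#[C:5]C`. C2 is the carbonyl carbon: it bears O6 and the aryl ring, and C7 joins it to the ketene carbon C9, which carries O3. C1 and C5 are the alkyne carbons, each with one methyl group. O6-C1 and C9-C5 are the two new bonds, and `Cc1oc(-c2ccccc2F)cc(=O)c1C` shows the ring they close in the 2-fluorophenyl member.

The one change sits on the aryl ring, on neither of the atoms that gain a bond. The 2-fluorophenyl member has its fluorine on the ring carbon next to the one bonded to C2. The 3,5-difluorophenyl member has two fluorines, both meta to that attachment carbon.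

The forecaster reasoned that the two meta fluorines would act by induction and pull density through C2 out of the four atoms from O6 to C9. It reasoned that this should make those atoms more electrophilic and that the barrier should fall with it. The forecaster thought that lone-pair donation would partly offset the pull of the ortho fluorine. The forecaster expected a weaker net withdrawal there and the lower barrier for the 3,5-difluorophenyl member. The forecaster reasoned that the distance of the substituent from the bond-forming atoms should limit the gap between the two barriers.

Energies are given in electronic energy at ωB97M-V/def2-TZVP//B3LYP-D3(BJ)/def2-SVP in the gas phase, unless something else is named, and a barrier is counted from the complex of the two partners. The blind forecast that the 3,5-difluorophenyl member would have the lower barrier holds: the barrier in electronic energy above the complex of the two partners at ωB97M-V/def2-TZVP//B3LYP-D3(BJ)/def2-SVP in the gas phase for the 3,5-difluorophenyl member, 25.4 kcal/mol, is lower than that for the 2-fluorophenyl member, 26.8 kcal/mol. On the size of the difference, the blind forecast of 1.2 kcal/mol for the gap by which the 3,5-difluorophenyl member would lie below the other, both barriers taken in electronic energy above the complex of the two partners at ωB97M-V/def2-TZVP//B3LYP-D3(BJ)/def2-SVP in the gas phase, came out 0.2 kcal/mol too small, which counts as a hit. Between the two members, the barrier in electronic energy above the complex of the two partners at ωB97M-V/def2-TZVP//B3LYP-D3(BJ)/def2-SVP in the gas phase of the 2-fluorophenyl member lies 1.4 kcal/mol above that of the 3,5-difluorophenyl member.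

Now the transition states. By bond order is meant the Wiberg bond order in the IAO basis, by charge the IAO charge, at B3LYP-D3(BJ)/def2-SVP. The transition state is early in both members. The aryl group stands on C2, the neighbour of O6. The bond to ask about next is O6-C1. The optimised structures have O6-C1 measuring 2.37 Å at the transition state of the 2-fluorophenyl member, against O6-C1 measuring 2.40 Å at the transition state of the 3,5-difluorophenyl member. For the other forming bond and for the charges on the four atoms that gain a bond, the two members are about the same in the C9-C5 distance, the charge on O6, the charge on C9, the charge on C1 and the charge on C5, all at the transition state.

Each member's two forming bonds can then be compared. C9-C5 is further along than O6-C1 at the transition state of the 3,5-difluorophenyl member; at the transition state of the 2-fluorophenyl member, O6-C1 is less advanced than C9-C5.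

For the whole step, the reaction energy in electronic energy between the minima at the two ends of the path at ωB97M-V/def2-TZVP//B3LYP-D3(BJ)/def2-SVP in the gas phase for the 3,5-difluorophenyl member, -50.3 kcal/mol, and that for the 2-fluorophenyl member, -49.4 kcal/mol, are about the same.

One further pair of barriers remains, from the method used for the geometries. The calculation gives a barrier of 21.8 kcal/mol in electronic energy above the complex of the two partners at B3LYP-D3(BJ)/def2-SVP in the gas phase for the 2-fluorophenyl member. Beside it stands a barrier of 19.6 kcal/mol in electronic energy above the complex of the two partners at B3LYP-D3(BJ)/def2-SVP in the gas phase for the 3,5-difluorophenyl member.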